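`c1coc([C@H:5]2[CH:9]=[CH:2][CH2:8][CH:3]=[CH:10]2)c1`

A furan ring sits on C5 of the six-membered ring, attached through the furan carbon next to its oxygen, and C5 also carries H5. Across that ring from C5 stands C8, a methylene carbon with H8, one further hydrogen and no other group. The step as drawn is `c1coc([C@H:5]2[CH:9]=[CH:2][CH2:8][CH:3]=[CH:10]2)c1>>c1coc(-[c:5]2[cH:9][cH:2][cH:8][cH:3][cH:10]2)c1.[H][H]`. The step drawn here, read from left to right, is a loss of dihydrogen from a cyclohexa-1,4-diene to an arene.

In the reactant the six ring atoms run C5, C9, C2, C8, C3, C10 and back to C5. C9-C2 and C3-C10 are the two double bonds, and each of C9, C2, C3 and C10 carries one hydrogen and no other group. C5 and C8 are the two saturated ring carbons, each held by single bonds to its two ring neighbours: C5 to C9 and C10, C8 to C2 and C3. None of the furan atoms is among the atoms whose bonds change.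

Two bonds to hydrogen break in this step: C5-H5 and C8-H8. One bond forms, H5-H8, and that pair leaves as dihydrogen, a molecule of its own. The second hydrogen on C8 stays in place. The four ring bonds drawn single in the reactant, C5-C9, C5-C10, C2-C8 and C8-C3, gain double-bond character, and the two drawn double, C9-C2 and C3-C10, become bonds of the new ring. That new ring is a benzene ring: C5 now bears the furan ring and no hydrogen, and C8 bears one hydrogen.

In this class one molecule passes through the saddle point; level, geometries and harmonic frequencies: B3LYP-D3(BJ)/def2-SVP, gas phase; both barriers count from the reactant at its lowest located minimum. Vibrations keep half a quantum each even at absolute zero: the zero-point energy; its change on the way to the saddle point goes into the barrier. 42.8 kcal/mol in electronic energy, 37.7 kcal/mol with zero-point energy: a correction of -5.1 kcal/mol. Four in five of 74 counted reactions of the class show a correction from -5.0 kcal/mol to -4.4 kcal/mol, median -4.6 kcal/mol. What to try on a further reaction of the class: take off 4.6 kcal/mol, allow a margin of 0.4 kcal/mol; at least four cases in five stayed inside that. Here: 38.2 kcal/mol with the median correction, 37.7 kcal/mol by the calculation: 0.5 kcal/mol apart, outside the margin.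

How often such an estimate holds was counted on some computed cases of the class; for further cases it may hold less often.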